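B: In `C[C:9]([CH-:10][N+:6](CC#N)=[CH2:7])=[C:3](C)[CH3:5]>>C/[C:9](=[CH:10]/[N:6](CC#N)[CH3:7])[C:3](C)=[CH2:5]`, how far has H5 travelled from C5 toward C7 at the transition state?

A: As drawn, from left to right, this step is a [1,6] shift of hydrogen from a methyl group, cis to the dipole on the far carbon of the vinyl group, to the methylene end of a vinyl azomethine ylide, giving an N-methyl-1-aminodiene.

B: Read me the bonds off the drawing.

A: H5 sits on C5, a methyl carbon on C3. C3 also bears a methyl group and is double-bonded to C9. C9 carries a methyl group and C10, which has the formal negative charge, next to N6, which has the formal positive charge. N6 is double-bonded to the methylene carbon C7 and bears a methylene with a cyano group. The H5-C7 bond forms and the H5-C5 bond breaks.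

B: And the skeleton between them?

A: C5-C3 rises to a double bond, C3-C9 drops to a single bond, C9-C10 rises to a double bond, and N6-C7 drops to a single bond.

B: How long are the two bonds at the saddle point, and has one come further than the other?

A: A word on terms: the bond orders are of Wiberg's kind, in the IAO basis and the charges are IAO charges, at B3LYP-D3(BJ)/def2-SVP. The saddle point shows 1.57 Å for H5-C7 and 1.24 Å for H5-C5 at the transition state, against an H5-C5 distance of 1.12 Å at the reactant end of the path. The bond orders there are a bond order of 0.63 for H5-C5 at the transition state and a bond order of 0.30 for H5-C7. H5-C7 has covered 29% of the way to its product bond order, and H5-C5 has covered 30% of the way to its product bond order. H5-C5 and H5-C7 are about equally far along at the transition state.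

B: Where does that place the saddle point between the two ends?

A: On average the two forming and breaking bonds stand at 30% of their change in bond order at the transition state, and the transition state is early.

B: Which bond carries the stretching in the mode that crosses the saddle?

A: The structure has a single imaginary frequency of 673i cm-1, and H5-C7 makes up 68% of the stretching of the two forming and breaking bonds in the imaginary mode.

B: What charge does H5 carry in transit?

A: The calculation finds a charge of 0.13 e on H5 at the reactant end of the path, beside a charge of 0.14 e on H5 at the transition state.

B: How many stages are there, and how high is the climb?

A: The path runs in one stage. The level is ωB97M-V/def2-TZVP//B3LYP-D3(BJ)/def2-SVP in the gas phase, the energies are given in electronic energy and a barrier is counted from the minimum at the reactant end of the path, unless something else is named. The climb comes out as a barrier of 5.9 kcal/mol in electronic energy above the minimum at the reactant end of the path at ωB97M-V/def2-TZVP//B3LYP-D3(BJ)/def2-SVP in the gas phase.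

B: And where does the step end, at `C=C(C)/C(C)=C\N(C)CC#N`?

A: The step ends with a reaction energy of -30.7 kcal/mol in electronic energy between the minima at the two ends of the path at ωB97M-V/def2-TZVP//B3LYP-D3(BJ)/def2-SVP in the gas phase.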